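The bonds to make and break can be read off this drawing: `C(Oc1c(cc([C@H](CC/C=C(\C(O)=O)C)C)c([c:9]1)C)O[C@@H]1O[C@H](CO)[C@H]([C@H](O)[C@H]1O)O)[CH:6]=[CH2:8]>>c1c(O[C@H]2[C@H](O)[C@@H](O)[C@@H]([C@@H](CO)O2)O)c2OC[C@@H:6]([c:9]2c(c1[C@H](CC/C=C(\C(=O)O)C)C)C)[CH2:8]`. C6-C9 forms. C8-C6 falls to a single bond. No bond is drawn as breaking outright. In kind, the step is a five-membered ring closure by an aryl radical onto an allyl group.

Now the neighbours of the reacting atoms. In the reactant, C9 is the ring carbon with the open valence, and it sits between the ring carbon bearing the ether oxygen of the allyl group and the ring carbon bearing a methyl group. C6 is the inner alkene carbon, joined on one side to the carbon next to that ether oxygen and on the other to C8, the terminal methylene. In the product, C6 is bonded to C9 and carries C8 as a methylene group with the unpaired electron. The sugar unit and the side chain with the carboxylic acid are attached to other ring carbons, and neither carries a reacting atom.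

How close are C6 and C9 in the transition structure? How much has C8-C6 stretched there? The optimised structures show C6-C9 measuring 2.33 Å in the transition state and a C6-C9 distance of 1.53 Å at the end of the path. For the alkene bond, they give C8-C6 of length 1.33 Å in the path's first minimum, a C8-C6 distance of 1.34 Å in the transition state and a C8-C6 distance of 1.48 Å at the product end.

Next come the energies. For these, counting starts at the path's first minimum, with gas-phase electronic energy. A neural network potential named OrbMol v2 provided structures and energies. How large is the barrier? The computation gives a barrier that comes to 1.6 kcal/mol. And where does the step finish? Closing the ring comes with a reaction energy that comes to -34.9 kcal/mol from the first minimum to the last. The path was followed from one starting conformer. The potential mimics ωB97M-V/def2-TZVPD.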